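I start at the reactant end, with every bond as drawn. The molecule is `C/[C:6](O)=[N+:3](\[O-:9])[CH2:4]C`. N3 carries a formal positive charge and O9 a formal negative one. N3 is double-bonded to C6. C6 holds a methyl group and a hydroxyl group. N3 also holds an ethyl group, attached through the methylene carbon C4.

Now the product, `C[C:6](O)([N:3]=[O:9])[CH2:4]C`. The ethyl group sits on C6. N3 has no carbon partner other than C6, and it is double-bonded to O9. The formal charges are gone.

I list what has to happen. C6-C4 forms. C4-N3 breaks. C6-N3 drops to a single bond. N3-O9 rises to a double bond. So the ethyl group moves from nitrogen to the neighbouring carbon. C4, N3 and C6 make a three-membered ring at the transition state, and O9 stays outside that ring.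

My questions are these. Where on the path does the transition state lie? How high is it? How do the two bonds to C4 stand there, and which of them has come further? Does the path hold one stage or several?

I need conventions before any number. For energies, barriers are counted from the minimum at the reactant end of the path; unless something else is named they are given in electronic energy, in the gas phase, at B3LYP-D3(BJ)/def2-SVP. For the bonding, bond orders are Wiberg bond orders in the IAO basis and charges are IAO charges.

I begin with the shape of the path. The path has a single stage. That leaves a single saddle point to find.

Where is that saddle point? The transition state lies at 38% of the stretch of the path in which the bonds change. I go there and look at C4 and its two partners. The calculation finds that at 38% of the stretch of the path in which the bonds change the electronic energy at B3LYP-D3(BJ)/def2-SVP in the gas phase is 44.6 kcal/mol above the minimum at the reactant end of the path, with C6-C4 at 2.23 Å (bond order 0.28), C4-N3 at 1.96 Å (0.43). By bond progress, judged by how far the bond changes have come, the transition state is central.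

Now the height. The climb comes out as a 44.6 kcal/mol barrier in electronic energy above the minimum at the reactant end of the path at B3LYP-D3(BJ)/def2-SVP in the gas phase. A second level on the same geometry yields a 44.0 kcal/mol barrier in electronic energy above the minimum at the reactant end of the path at ωB97M-V/def2-TZVP//B3LYP-D3(BJ)/def2-SVP in the gas phase.

Which of the two bonds to C4 has come further at the top? In the computed structure, at the transition state, C6-C4 is less advanced than C4-N3.

I want a marker for each of the two bonds along the path. For the bond to nitrogen, C4-N3 is half changed at 35% of the stretch of the path in which the bonds change. For the bond to carbon, C6-C4 is half changed at 55% of that stretch.

What remains is the product end. There I look at how close C4 has come to C6, and at what is left between C4 and N3. I also look at the energy still held above the starting minimum. Near the end of the stretch, at 97% of the stretch of the path in which the bonds change the electronic energy at B3LYP-D3(BJ)/def2-SVP in the gas phase is 12.0 kcal/mol above the minimum at the reactant end of the path, with C6-C4 at 1.65 Å (bond order 0.89), C4-N3 at 2.29 Å (0.04).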